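In `CCC=[C:8]=[O:2].C[C:3](Cl)=[C:1]=O>>CC/C=[C:8]1/[O:2][C:1](=O)[C@:3]1(C)Cl` two bonds have to be made, C3-C8 and C1-O2, while C3-C1 and C8-O2 each drop to a single bond. The step drawn here, read from left to right, is a [2+2] cycloaddition of two ketenes to a 4-alkylidene beta-lactone (the diketene type).

The left side holds two separate ketenes. In `CCC=[C:8]=[O:2]`, C8 is the central ketene carbon: it is double-bonded to O2 on one side and, on the other, to a carbon that holds an ethyl group and one hydrogen. In `C[C:3](Cl)=[C:1]=O`, C1 is the central ketene carbon and carries its own oxygen, while C3 is the end carbon and holds a methyl group and a chlorine atom.

The right side holds one molecule, `CC/C=[C:8]1/[O:2][C:1](=O)[C@:3]1(C)Cl`, built on a four-membered ring. In this ring, the new bond C3-C8 joins the end carbon of one ketene to the central carbon of the other, and the new bond C1-O2 joins the oxygen of the ethyl-bearing ketene to the central carbon of its partner. O2 is now the ring oxygen, flanked by C8 and C1. C1 has a doubly bonded oxygen outside the ring, which makes it the lactone carbonyl carbon. C8 is double-bonded outside the ring to the carbon that holds the ethyl group, with the alkene geometry as drawn. C3 bears the methyl group, the chlorine atom, C1 and C8, and it is a stereocentre, drawn as one configuration.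

Each reaction energy is taken between the separate, relaxed molecules of the two sides; all energies are electronic energies in the gas phase; both levels are run on one set of geometries, from B3LYP-D3(BJ)/def2-SVP. For this step the calculation gives a reaction energy of -34.0 kcal/mol at M06-2X/def2-TZVP and of -36.2 kcal/mol at ωB97M-V/def2-TZVP, a shift of -2.2 kcal/mol. In this class, with 134 steps counted, the median shift is -1.9 kcal/mol and eight of ten fall between -2.5 kcal/mol and -1.3 kcal/mol; this step is among those counted and lies inside that span. For a further step of this class, the reaction energy at ωB97M-V/def2-TZVP is estimated as the one at M06-2X/def2-TZVP less 1.9 kcal/mol, usually to within 0.6 kcal/mol, as far as that span reaches from the median; such a margin covers the move from one level to the other and says nothing of the error left at the second. On this step: -34.0 kcal/mol less 1.9 kcal/mol gives -35.9 kcal/mol; at ωB97M-V/def2-TZVP the calculation gives -36.2 kcal/mol, 0.3 kcal/mol away, inside the margin.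

How often such an estimate holds was counted on some computed cases of the class; for further cases it may hold less often.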